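`CCC(=O)[N-:8][N+:2](C)=[CH2:4].CO[CH:1]=[CH2:5]`

Two bonds have to be made here, C4-C1 and N8-C5, in the reaction `CCC(=O)[N-:8][N+:2](C)=[CH2:4].CO[CH:1]=[CH2:5]>>CCC(=O)[N:8]1[N:2](C)[CH2:4][C@@H:1](OC)[CH2:5]1`. C4-N2 drops to a single bond, and C1-C5 drops to a single bond. Start with the left partner, `[CH2:4]=[N+:2](C)[N-:8]C(=O)CC`. N8 carries the negative charge and also the propanoyl group. N2 carries the positive charge and a methyl group, and it is joined to N8 by a single bond and to the methylene end C4 by a double bond. The right partner, `[CH2:5]=[CH:1]OC`, is an alkene: C1 bears the methoxy group and C5 is its methylene end. In the product `CCC(=O)[N:8]1[CH2:5][C@H:1](OC)[CH2:4][N:2]1C` the two nitrogens stay joined to each other, N8 is now bonded to C5, C4 is now bonded to C1, and the methoxy group still stands on C1. The propanoyl group stays on N8 and the methyl group stays on N2. The product holds a five-membered ring with its two nitrogens side by side. N8, N2 and C4 are the three atoms of the left partner that end up in the ring, and C1 and C5 are the two it takes from the alkene.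

As drawn, from left to right, this step is a 1,3-dipolar cycloaddition of an azomethine imine to an alkene.

The transition state in this calculation has the endo shape, with the methoxy group as the reference group. Two conventions hold for what comes next. Unless something else is named, an energy here is an electronic energy at B3LYP-D3(BJ)/def2-SVP in the gas phase and a barrier is counted from the complex of the two partners. By bond order is meant the Wiberg bond order in the IAO basis.

Where does the transition state lie on the way from the two partners to the ring? The transition state is reached at 43% of the stretch of the path in which the bonds change. Look at the pairs C4-C1 and N8-C5 there: at 43% of the stretch of the path in which the bonds change, the electronic energy at B3LYP-D3(BJ)/def2-SVP in the gas phase is 15.6 kcal/mol above the complex of the two partners, with C4-C1 at 2.11 Å (bond order 0.42), N8-C5 at 2.32 Å (0.29). How high is the climb to that point? The calculation gives a barrier of 15.6 kcal/mol in electronic energy above the complex of the two partners at B3LYP-D3(BJ)/def2-SVP in the gas phase. Right beside it stands a barrier of 18.4 kcal/mol in electronic energy above the complex of the two partners at ωB97M-V/def2-TZVP//B3LYP-D3(BJ)/def2-SVP in the gas phase.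

How far have the forming bonds C4-C1 and N8-C5 come at the transition state, counted by bond order? At the transition state the two forming bonds stand, on average, at 36% of their change in bond order; under 40% counts as early and over 60% as late, so it is early; the per cent of the stretch measures something else, the place on the way. Along the path the bonds change in one stage.

Where do C4-C1 and N8-C5 stand beyond the transition state? At 97% of the stretch of the path in which the bonds change, the electronic energy at B3LYP-D3(BJ)/def2-SVP in the gas phase is 18.5 kcal/mol below the complex of the two partners, with C4-C1 at 1.56 Å (bond order 0.95), N8-C5 at 1.68 Å (0.86). At 97% of that stretch the path is not yet at its end: the energy there lies 16.3 kcal/mol above the minimum at the product end of the path. The step as drawn has a reaction energy of -34.8 kcal/mol in electronic energy between the minima at the two ends of the path at B3LYP-D3(BJ)/def2-SVP in the gas phase.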